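`C=CC[N+:1](=[CH2:2])[O-:7].CS[C:9]#[C:8]C`

Student: When these two molecules join into a ring, where on the path does the top of the climb lie, and how do the two new bonds stand there?

Tutor: Start with the ring of five reacting atoms: C2, N1, O7, C8 and C9. Three of them come from one molecule, `C=CC[N+:1](=[CH2:2])[O-:7]`. There N1 carries a formal positive charge, is drawn with a double bond to the methylene carbon C2, and holds O7, which carries the formal negative charge. N1 also bears an allyl group, and that group is the same on both sides of the equation. The other two atoms come from `CS[C:9]#[C:8]C`, where C9 and C8 are joined by a triple bond; C9 bears the methylthio group and C8 a methyl group.

Now look at the product, `C=CC[N:1]1[CH2:2][C:9](SC)=[C:8](C)[O:7]1`. Two bonds form: C2-C9 forms and O7-C8 forms, so the chain of atoms closes on itself. Within the drawn structures C2-N1 drops to a single bond, and the triple bond of the alkyne partner is drawn as a double bond in the product. The formal charges on N1 and O7 are gone.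

That leaves your questions open, and I would add some. How many stages does the path have? How high is the climb? How long are the two new bonds at given places along the way?

Two conventions are needed for what comes. For every word on how far a bond has come, the bond orders are of Wiberg's kind, in the IAO basis. For the energies, energies are given in electronic energy at B3LYP-D3(BJ)/def2-SVP in the gas phase, unless something else is named, and a barrier is counted from the complex of the two partners.

On the number of stages, the path runs in one stage.

Let us walk along it from the reactant end and keep our eyes on the two gaps that must close, the one at the methylene carbon and the one at the oxygen. On the way up, 24% into the stretch of the path in which the bonds change, the electronic energy at B3LYP-D3(BJ)/def2-SVP in the gas phase stands at 11.1 kcal/mol above the complex of the two partners; C2-C9 is 2.44 Å long (bond order 0.15), O7-C8 is 2.28 Å long (0.16).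

What to look for next is the place where the energy is at its top. In the calculation the transition state comes at 39% of the stretch of the path in which the bonds change. As to its character, judged by how far the bond changes have come, the transition state is early. You asked how the two new bonds stand there: C2-C9 and O7-C8 are about equally far along at the transition state.

How high is that top? The optimised structures yield a barrier in electronic energy above the complex of the two partners at B3LYP-D3(BJ)/def2-SVP in the gas phase that comes to 13.3 kcal/mol. A second treatment of the energy on the same geometries has a barrier in electronic energy above the complex of the two partners at ωB97M-V/def2-TZVP//B3LYP-D3(BJ)/def2-SVP in the gas phase that comes to 16.2 kcal/mol.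

Beyond the top, watch the same two distances again, and note on which side of the starting complex the energy now stands. Toward the product end, 76% into the stretch of the path in which the bonds change, the electronic energy at B3LYP-D3(BJ)/def2-SVP in the gas phase stands at 10.3 kcal/mol below the complex of the two partners; C2-C9 is 1.74 Å long (bond order 0.84), O7-C8 is 1.71 Å long (0.76).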